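On seeing the structures, the forecaster thought of a dipole adding across an alkene. Partner A is `[CH2-:9]/[N+:3](C)=[CH:7]\C#N`, which bears N3, C7 and C9, and partner B is `[CH2:4]=[CH:5]C`, which bears C4 and C5. As drawn, partner A carries a formally negative methylene carbon, C9, a formally positive nitrogen, N3, with a methyl group, and a carbon, C7, that bears the cyano group. Partner B has an unsubstituted end, C4, and an end with a methyl group, C5. In the product `C[C@H:5]1[CH2:4][C@H:7](C#N)[N:3](C)[CH2:9]1` a saturated ring of five atoms holds N3, C9, C5, C4 and C7. C7-C4 forms and C9-C5 forms, and C4-C5 and N3-C7 each drop to a single bond.

The forecaster reasoned that the cyano group would pull down the frontier orbitals of the dipole and make C7 its electrophilic end, but was probably mistaken about that end, which in such a dipole is usually the methylene carbon. It reasoned from that premise that the bare methylene C9 would then be the nucleophilic end, a role that probably belongs to C7. The methyl group on C5 was expected to push nucleophilic character onto C4. The forecaster concluded that C7 and C4 should be the better orbital pair, and that their contact should therefore be the tighter of the two at the saddle point. The contact of C9 with C5 was expected to be the weaker pairing, and the forecaster judged that the methyl group on C5 would keep these two carbons further apart. On the energy, the forecaster argued that a dipole of this kind should be very reactive and that a plain alkene should be a poor but accessible partner. It thought that the cyano group would stabilise the dipole, and that the climb should for that reason exceed that of an unsubstituted dipole. The forecaster assumed a strong release of energy on closing the ring, so that the saddle point should come soon on the path, with the new contacts still long.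

The geometry comes before the energies. At the saddle point the reacting atoms form a ring of five atoms in the endo arrangement, and along the path the bonds change in one stage. For the carbon that bears the cyano group, the optimised structure has a C7-C4 distance of 2.50 Å at the transition state, against a C7-C4 distance of 1.56 Å at the product end of the path. On this contact, the blind forecast of 2.22 Å for C7-C4 at the transition state is 0.28 Å shorter than the calculated value. At the methylene end, the same structure shows a C9-C5 distance of 2.28 Å, to be set beside a C9-C5 distance of 1.53 Å at the product end of the path. The blind forecast of 2.42 Å for C9-C5 at the transition state is 0.14 Å longer than the calculated value and counts as a hit. Side by side, C9-C5 at the transition state, 2.28 Å, is shorter than C7-C4, 2.50 Å. The forecaster's guess that C7-C4 would be the tighter contact does not hold.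

How far the bonds have come is a matter of bond orders, and here the bond orders are of Wiberg's kind, in the IAO basis and the charges are IAO charges, at B3LYP-D3(BJ)/def2-SVP. In the calculation, C7-C4 stands at 25% of its change in bond order at the transition state, and C9-C5 stands at 31% of its change in bond order. Inside the two partners the saddle point has a C4-C5 bond order of 1.61 and a C9-N3 bond order of 1.35. The flow of charge between the molecules can be read as well: partner A has given up 0.05 e of charge at the transition state. The frontier orbitals give the two possible directions of that flow, and the gap from the HOMO of partner A to the LUMO of partner B at B3LYP-D3(BJ)/def2-SVP, 5.7 eV, and the gap from the HOMO of partner B to the LUMO of partner A at B3LYP-D3(BJ)/def2-SVP, 5.6 eV, are about the same. As to the place of the saddle point on the path, the blind forecast that the transition state would be early holds: the saddle point is early.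

What remains is the energy of the step. By convention, energies are given in electronic energy at ωB97M-V/def2-TZVP//B3LYP-D3(BJ)/def2-SVP in the gas phase, unless something else is named, and a barrier is counted from the complex of the two partners. The closing of the ring comes with a reaction energy of -58.5 kcal/mol in electronic energy between the minima at the two ends of the path at ωB97M-V/def2-TZVP//B3LYP-D3(BJ)/def2-SVP in the gas phase. The climb to the saddle point is computed as a 9.0 kcal/mol barrier in electronic energy above the complex of the two partners at ωB97M-V/def2-TZVP//B3LYP-D3(BJ)/def2-SVP in the gas phase. Regarding that height, the blind forecast of 13.0 kcal/mol for the barrier in electronic energy above the complex of the two partners at ωB97M-V/def2-TZVP//B3LYP-D3(BJ)/def2-SVP in the gas phase lies 4.0 kcal/mol over the calculated value.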